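`C/[C-:2]=C(\N)[N+:6](N)(N)[CH3:9]`

Which bonds have to be made and broken among C2, N6 and C9 in `C/[C-:2]=C(\N)[N+:6](N)(N)[CH3:9]>>C[C:2](=C(N)[N:6](N)N)[CH3:9]`?

A class here gathers steps in which the same bonds change; in this step a carbon-carbon bond forms and a carbon-nitrogen bond breaks; its fellow members are steps that start from one molecule, from a public data set, recomputed here. The sorting looks at the changing bonds and at which of them share an atom, at nothing beyond in the molecule; the members hold up to 10 non-hydrogen atoms.

Which bonds are these? The carbon-carbon bond is C9-C2, and it forms. The carbon-nitrogen bond is C9-N6, and it breaks. C9 is a methyl carbon, the one atom that stands in both changing bonds.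

What is the reactant? It is a single open-chain molecule with a carbon-carbon double bond between C2 and an unlabelled carbon. That unlabelled carbon bears an amino group and N6, so C2 and N6 are linked through one atom.

What sits at each reacting atom? C2 carries a formal negative charge, a methyl group of its own and the double bond, and it bears no hydrogen. N6 carries a formal positive charge and has four bonds: to the unlabelled carbon, to two amino groups and to C9. C9 has three hydrogens beside its bond to N6. The two formal charges cancel, and the molecule as a whole is neutral.

What is new in the product? C9-C2 is the new bond. C2 and N6 are both uncharged there: C2 bears two methyl groups, and N6 bears two amino groups and the unlabelled carbon.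

In this class one molecule passes through the saddle point; its barriers here are measured from the minimum at the reactant end of the path, at B3LYP-D3(BJ)/def2-SVP, on that level's own geometries and harmonic frequencies, the gas ideal at 1 atm, 298.15 K. To the electronic barrier are added the changes in zero-point energy and thermal enthalpy and the entropy term, which is minus the temperature times the change in entropy. In free energy the barrier of this step reads 37.7 kcal/mol, in electronic energy 39.8 kcal/mol: they differ by the correction, -2.1 kcal/mol. By itself the entropy term is -0.8 kcal/mol: on one molecule's way to the saddle point, translation and nearly all rotation stay as they were. 135 steps of the class are counted: their median correction is -1.6 kcal/mol, and four of five run from -3.1 kcal/mol to -0.2 kcal/mol; this step's correction lies inside that range. For a further step of the class: its electronic barrier less 1.6 kcal/mol, margin 1.5 kcal/mol: enough in at least four of five counted steps. Here: 39.8 kcal/mol less 1.6 kcal/mol leaves 38.2 kcal/mol, against 37.7 kcal/mol computed: 0.5 kcal/mol apart, inside the margin.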